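The groups around the reacting atoms can be read off the reaction as drawn: `O=[C:2]1[CH2:1]/[C:6](=C/c2ccoc2)[O:3]1>>O=[C:2]=[O:3].C(c1ccoc1)=[C:6]=[CH2:1]`. As drawn, from left to right, this step is a loss of carbon dioxide from a 4-alkylidene beta-lactone to an allene. The reactant holds a four-membered ring of C1, C2, O3 and C6, closed by four single bonds. C2 is the carbonyl carbon of that ring: it has a double bond to an unlabelled oxygen and single bonds to C1 and O3. O3 is the ring oxygen, and it bridges the carbonyl carbon C2 and the alkene carbon C6. C1 is a methylene carbon that bears two hydrogens and stands between C2 and C6. C6 bears no hydrogen; beyond its ring neighbours C1 and O3, it has an exocyclic double bond to an unlabelled carbon. That unlabelled carbon bears one hydrogen and a furan ring, and it joins that ring at a carbon that has no bond to the furan oxygen. No bond of the furan ring stands among those that change. Two bonds of the four-membered ring break: C1-C2 and O3-C6. Between the atoms that stay joined, C1-C6 rises to a double bond and C2-O3 rises to a double bond. C2 now bears two double bonds to oxygen, one of them to O3, in carbon dioxide, `O=C=O`. C6 now bears two double bonds, one to C1 and one to the unlabelled carbon, in the allene `[CH2:1]=[C:6]=Cc1ccoc1`, with C1 as its methylene end. Gas phase, electronic energies, barriers from the reactant at its lowest located minimum; the geometries come from B3LYP-D3(BJ)/def2-SVP. Between M06-2X/def2-TZVP and ωB97M-V/def2-TZVP this step's barrier moves by -1.0 kcal/mol: from 52.2 kcal/mol to 51.2 kcal/mol. That move has a median of -1.1 kcal/mol in its class (39 steps computed alike) and runs from -1.4 kcal/mol to -0.8 kcal/mol in eight of ten: this step lies inside that span. A next step of this class computed alike: its barrier at M06-2X/def2-TZVP plus the class's median, give or take 0.3 kcal/mol, is what to expect at ωB97M-V/def2-TZVP: it held in eight of ten or more of these steps. This step's own sum, 51.1 kcal/mol, misses its barrier at ωB97M-V/def2-TZVP by 0.1 kcal/mol: within the allowance; taken as it is, the barrier at M06-2X/def2-TZVP misses that at ωB97M-V/def2-TZVP by 1.0 kcal/mol; this step is itself among the 39 steps counted.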